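How far along its path does the saddle point of this rearrangement lie, and does this step go with the others of its class?

Begin at the reactant end of the path, before any bond has started to change, and take the reaction as drawn, with its reacting atoms labelled: `C[C:1]([O:6][CH2:4][C:8](c1cccc(Cl)c1)=[CH2:3])=[S:7]>>C[C:1](=[O:6])[S:7][CH2:3][C:8](c1cccc(Cl)c1)=[CH2:4]`.

The step drawn here, read from left to right, is a concerted [3,3] rearrangement of an O-allylic thiono compound to the S-allylic thiolo compound.

On the left stands the thiono compound. C1 carries a methyl group and is bonded to two heteroatoms: to S7 by a double bond and to O6 by a single bond. O6 is bonded in turn to C4, a methylene carbon, and C4 is bonded to C8. C8 carries a chlorophenyl group, with the chlorine at the meta position of the benzene ring, and it has a double bond to C3, a terminal methylene carbon. Read along the bonds, the reacting atoms make an open chain of six: S7, C1, O6, C4, C8 and C3. S7 and C3 are the two ends of that chain, and at this end of the path they share no bond.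

Now go through the changes one atom pair at a time. S7-C3 is the new bond, joining the sulfur atom to the terminal methylene carbon. O6-C4 breaks, parting the oxygen atom from the methylene carbon that held it. Around C1, C1-O6 rises to a double bond and S7-C1 drops to a single bond. Around C8, C4-C8 rises to a double bond and C8-C3 drops to a single bond.

On the right stands the thiolo compound. C1 keeps its methyl group, now with a double bond to O6 and a single bond to S7. S7 is bonded to C3, C3 is bonded to C8, and C8 keeps its chlorophenyl group and has its double bond to C4, which is now the terminal methylene carbon. The two methylene carbons have changed places in the drawing. Each of them bears two hydrogens and no other group at both ends of the path, so the substituents on the reacting atoms are the methyl group on C1 and the chlorophenyl group on C8.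

At the saddle point the reacting atoms form a ring of six atoms, lying roughly as in the chair form of cyclohexane.

At B3LYP-D3(BJ)/def2-SVP in the gas phase: electronic energies, counted from the minimum at the reactant end of the path; a bond's progress is the share made of its change in Wiberg bond order between the path's two ends.

This step's barrier is 29.1 kcal/mol and its reaction energy -11.5 kcal/mol.

The saddle point in numbers: S7-C3 2.58 Å (bond order 0.30) and O6-C4 1.89 Å (bond order 0.44).

40%: so far, on the mean, the two forming and breaking bonds have come at the saddle point; over 205 steps of the class, computed alike, the median is 42%, and the middle eight tenths run from 40% to 44%: this step lies at the lower edge of that span, within a point of its end.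

Of these steps the half with a reaction energy of -11.7 kcal/mol or under has its saddle points at a median of 41%, the other half at 43%: 2 points apart, the more downhill half the less far along, but step by step the tie is weak (a correlation of +0.47 between reaction energy and progress; under +0.50): in this class the two halves do not part clearly; this step is of the less downhill half.

Its class beside two others computed alike, in the order of their median reaction energies; each gives that median and the median of how far the bonds have come at the saddle points: a Diels-Alder reaction, 3,936 steps: -35.1 kcal/mol, 35%; this step's class, 205 steps: -11.7 kcal/mol, 42%; a loss of dinitrogen from a diazirine to a carbene, 59 steps: +3.0 kcal/mol, 39%.

Over the steps of this step's class the bond in S7-C3's place is the further along at the saddle point in 0 of every 100, the one in O6-C4's place in 77; in 23 the two are level or no call can be made; in this step O6-C4 is the further along.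

Within 2 points of the median of this step's class: there lie eight of ten or more of its steps, and so much a next step of the class has to allow for. At the more reliable ωB97M-V/def2-TZVP the median reaction energy for the loss of dinitrogen from a diazirine to a carbene would be about -2 kcal/mol in place of +3.0 kcal/mol, so over half of the steps counted for it are downhill, not uphill.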